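Notes to self on the methane loss from `[CH3:5][CH2:1][NH:8]C(C)CO`. Start with what sits where. C1 is the methylene carbon of the ethyl group on nitrogen: it carries the methyl carbon C5, the hydrogen H1, one further hydrogen, and N8. N8 keeps its own hydrogen and is bonded on the other side to a carbon that bears a methyl group and a hydroxymethyl group. With labels the step is `CC(CO)[NH:8][CH2:1][CH3:5]>>[H]/[C-:1]=[NH+:8]/C(C)CO.[CH4:5]`.

Three bonds change as drawn. C1-C5 breaks. C1-H1 breaks. C5-H1 forms. So H1 passes from C1 to the methyl carbon, methane `[CH4:5]` leaves, and C1 stays with one hydrogen and N8, drawn as `[H]/[C-:1]=[NH+:8]/C(C)CO` with a negative formal charge on carbon and a positive one on nitrogen. The reacting atoms C1, C5 and H1 make a ring of three atoms at the transition state.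

Now what one would expect from the structures alone. The forecaster reasoned that cutting a carbon-carbon single bond while leaving a carbon with only two substituents should cost a great deal of energy. It reasoned that nothing polar would help a three-centre extrusion, so the barrier should be about the strength of that bond minus whatever support the nitrogen lone pair could lend to the leftover carbon. The forecaster thought the hydroxyl and methyl groups beyond nitrogen would be spectators. On the sequence, the forecaster pictured the heavy-atom bond stretching first, and it expected H1 to swing over only once the methyl was already leaving. From that the forecaster concluded that the transition state would be late, and that the path would run in two stages through a single saddle point.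

Conventions before any numbers: what follows is electronic energy at B3LYP-D3(BJ)/def2-SVP in the gas phase wherever nothing else is named, with each barrier counted from the minimum at the reactant end of the path. Also, charges are IAO charges and bond orders are Wiberg bond orders in the IAO basis.

Walk the path from the reactant end. The thing to look at near the start is where the methyl carbon stands relative to C1 and whether H1 still belongs to C1. The calculation gives this starting picture of the three-atom ring: 1% into the stretch of the path in which the bonds change, the electronic energy at B3LYP-D3(BJ)/def2-SVP in the gas phase stands at 36.7 kcal/mol above the minimum at the reactant end of the path; C5-H1 is 2.37 Å long (bond order 0.00), C1-H1 is 1.09 Å long (0.96), C1-C5 is 2.09 Å long (0.85).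

Next question: how high is the top? At the saddle point the calculation gives a barrier of 76.3 kcal/mol in electronic energy above the minimum at the reactant end of the path at B3LYP-D3(BJ)/def2-SVP in the gas phase. On the same geometry it gives a barrier of 82.1 kcal/mol in electronic energy above the minimum at the reactant end of the path at ωB97M-V/def2-TZVP//B3LYP-D3(BJ)/def2-SVP in the gas phase. On the height, the blind forecast of 88.0 kcal/mol for the barrier in electronic energy above the minimum at the reactant end of the path at B3LYP-D3(BJ)/def2-SVP in the gas phase came out 11.7 kcal/mol too high.

Where on the path does that top lie? According to the calculation, the transition state lies at 42% of the stretch of the path in which the bonds change. On the position, the blind forecast that the transition state would be late does not hold: judged by how far the bond changes have come, the transition state is early.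

Beyond the saddle point, look at H1 again: which carbon is it attached to now, and what remains between C1 and the methyl carbon? On the product side of the path, 74% into the stretch of the path in which the bonds change, the electronic energy at B3LYP-D3(BJ)/def2-SVP in the gas phase stands at 60.7 kcal/mol above the minimum at the reactant end of the path; C5-H1 is 1.10 Å long (bond order 0.82), C1-H1 is 1.68 Å long (0.14), C1-C5 is 2.56 Å long (0.12).

Then the midpoints of the three changes, bond by bond. By the calculation, C1-C5 is half changed at 43% of the stretch of the path in which the bonds change, C1-H1 is half changed at 48% of that stretch, and C5-H1 is half changed at 49% of that stretch. On the shape of the path, the blind forecast that the path would run in two stages does not hold: along the path the bonds change in one stage. On the sequence of the two breaking bonds, the forecast that C1-C5 would change before C1-H1 along the path stays open: the calculation does not settle it.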